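Here is the reaction, and you begin with what sits on and next to its reacting atoms: `COC(OC)[C:4]1=[CH:7][CH2:3][O:9][S@@:1](=O)[CH2:8]1>>COC(OC)[C:4]([CH:7]=[CH2:3])=[CH2:8].O=[S:1]=[O:9]`. The step drawn here, read from left to right, is a retro-hetero-Diels-Alder loss of sulfur dioxide from a sultine to a diene.

What does the left side hold? It holds a six-membered ring, closed from C4, C7, C3, O9, S1 and C8. C4 and C7 share the one carbon-carbon double bond of that ring. C4 carries the one substituent on the ring carbons, a carbon with one hydrogen and two methoxy groups, and C7 bears a single hydrogen. C3 and C8 are both methylene groups, and each links the carbon part of the ring to a heteroatom: C3 is bonded to O9, and C8 is bonded to S1. And the sulfur? S1 stands between O9 and C8, holds a second oxygen outside the ring by a double bond, and is drawn as a stereocentre.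

Which bonds change? Two bonds break, C8-S1 and C3-O9, and these cut S1 and O9 out of the ring as one unit. In the carbon part, C8-C4 rises to a double bond, C7-C3 rises to a double bond, and C4-C7 drops to a single bond. O9-S1 rises to a double bond. The two methoxy groups and the carbon that carries them appear in none of these changes.

The right side holds two molecules, `[CH2:3]=[CH:7][C:4](=[CH2:8])C(OC)OC` and `O=[S:1]=[O:9]`: C8 and C3 now stand as methylene ends of an open chain, and S1 now bears two doubly bonded oxygens, O9 among them.

Geometries from B3LYP-D3(BJ)/def2-SVP; on them electronic energies in the gas phase, barriers from the reactant at its lowest located minimum. 21.6 kcal/mol at B3LYP-D3(BJ)/def2-SVP, 16.6 kcal/mol at B3LYP-D3(BJ)/def2-TZVP: this step's barrier moves by -5.0 kcal/mol between the two. Of its class 105 steps are computed alike: for them that move has a median of -4.7 kcal/mol, and eight of ten lie between -5.3 kcal/mol and -3.3 kcal/mol: this step lies inside that span. What to allow for on a next step of this class computed alike: 1.4 kcal/mol around the barrier at B3LYP-D3(BJ)/def2-SVP with the class's median added, as in eight of ten or more of these steps. For this step too the sum came within the allowance: 16.9 kcal/mol, 0.3 kcal/mol from its barrier at B3LYP-D3(BJ)/def2-TZVP; without the median added the miss is 5.0 kcal/mol; this step is one of the 105 steps counted.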